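What the forecaster could see was the drawn reaction, `[CH:6](=[O:9])[CH2:1][CH2:4][NH2:7]>>[O+:9]#[C-:6].[CH2:1]=[CH2:4].[NH3:7]`, the list of bonds that change, and the method by which the answer was to be judged. What it could not see was any energy, any optimised length, or any bond order. The starting material `[NH2:7][CH2:4][CH2:1][CH:6]=[O:9]` is a chain: the aldehyde carbon C6 carries H6 and O9 and is joined to C1, C1 is joined to C4, and C4 carries the amino nitrogen N7. The products are `[C-:6]#[O+:9]`, `[CH2:1]=[CH2:4]` and `[NH3:7]`. Reading one side against the other, C6-H6 breaks, C1-C6 breaks and C4-N7 breaks, while N7-H6 forms. The atoms H6, C6, C1, C4 and N7 close a ring of five at the transition state, and O9 stands outside it.

From this the forecaster reasoned toward a barrier. It reasoned that three sigma bonds are given up against one new one, and that the new carbon-carbon pi bond and the strengthened carbon-oxygen bond would pay back only part of the cost. The forecaster judged the aldehyde hydrogen to be firmly bound and the neutral amine to be a reluctant acceptor for it. The forecaster pictured poor overlap in the cyclic array between the departing nitrogen and the arriving hydrogen. It thought that loss of carbon monoxide from an aldehyde is costly by itself, and that coupling it to loss of ammonia would relieve this only slightly. The barrier was therefore expected in the upper range for fragmentations in one step.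

On the geometry, the forecaster assumed that the energies of the two sides would lie close to each other, and that the heavy-atom bonds would need to stretch before the fragments could relax. The hydrogen was expected to sit roughly midway between C6 and N7, with both of its bonds stretched to comparable degrees. The forecaster concluded that the transition state should be called central.

The geometry comes before the energy. In the reactant minimum the calculation finds C6-H6 measuring 1.12 Å at the reactant end of the path. The optimised saddle point, characterised by a single imaginary frequency of 537i cm-1, has C6-H6 measuring 1.70 Å at the transition state. On this bond, the forecast of 1.38 Å for C6-H6 is 0.32 Å shorter than the calculated value. The partner of H6 on the other side is N7, and the same structure shows N7-H6 measuring 1.10 Å, against N7-H6 measuring 1.02 Å at the product end of the path. The blind forecast of 1.30 Å for N7-H6 at the transition state is 0.20 Å longer than the calculated value. The two heavy-atom bonds of the ring appear as C4-N7 measuring 1.69 Å and C1-C6 measuring 2.07 Å.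

How far each bond has come is a question of bond orders, and a convention is needed: by bond order is meant the Wiberg bond order in the IAO basis, by charge the IAO charge, at B3LYP-D3(BJ)/def2-SVP. For the hydrogen transfer, C6-H6 stands at 75% of its change in bond order at the transition state, and N7-H6 stands at 73% of its change in bond order. For the skeleton, C1-C6 stands at 47% of its change in bond order, and C4-N7 stands at 31% of its change in bond order. Over the whole set, the four forming and breaking bonds have made 57% of their change in bond order on average. Concerning the position of the saddle point along the path, the blind forecast that the transition state would be central holds: the saddle point is central.

The motion along the imaginary mode is distributed over the ring: of the stretching of the four forming and breaking bonds in the imaginary mode, C6-H6 makes up 36%, and of the stretching of the four forming and breaking bonds in the imaginary mode, C4-N7 makes up 30%. As for the sequence, along the path C6-H6 and N7-H6 change together, and along the path C6-H6 changes before C4-N7.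

There remains the height of the saddle point. For what follows, energies are given in electronic energy at ωB97M-V/def2-TZVP//B3LYP-D3(BJ)/def2-SVP in the gas phase, unless something else is named, and a barrier is counted from the minimum at the reactant end of the path. The two ends of the path are separated by a reaction energy of 14.7 kcal/mol in electronic energy between the minima at the two ends of the path at ωB97M-V/def2-TZVP//B3LYP-D3(BJ)/def2-SVP in the gas phase. At this level the reaction is more uphill than the forecaster assumed in placing the two sides close in energy. The climb to the saddle point comes out as a barrier of 69.3 kcal/mol in electronic energy above the minimum at the reactant end of the path at ωB97M-V/def2-TZVP//B3LYP-D3(BJ)/def2-SVP in the gas phase. Set against this value, the blind forecast of 70.0 kcal/mol for the barrier in electronic energy above the minimum at the reactant end of the path at ωB97M-V/def2-TZVP//B3LYP-D3(BJ)/def2-SVP in the gas phase lies 0.7 kcal/mol over the calculated value and counts as a hit.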